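`N#C[C@@H]1[N:5]2CC[C@H:9]12`

N5-H9 and C9-H9: which of these two bonds has to be made, and which has to be broken? Read the answer off the reaction as drawn: `N#C[C@@H]1[N:5]2CC[C@H:9]12>>N#C[C@@H]1[NH+:5]2CC[C-:9]12`. This step is classed by the bonds that change in it: a hydrogen-nitrogen bond forms and a carbon-hydrogen bond breaks; the other members are steps that start from one molecule, taken from two public data sets and computed anew, that share this pattern. Membership goes by the changing bonds and by which of them share an atom, not by what else the molecule bears; the largest member has 9 non-hydrogen atoms.

Now take the reactant piece by piece. What is `N#C[C@H]1[C@H:9]2CC[N:5]21`? It is a neutral bicyclic amine: a three-membered ring and a four-membered ring that have N5 and C9 in common. The three-membered ring holds N5, C9 and one further carbon, which bears a cyano group and a hydrogen. The four-membered ring holds N5, C9 and two methylene groups. What sits at the reacting atoms? N5 has three bonds, all to carbon, and carries no hydrogen: one goes to C9, one to the cyano-bearing carbon, one to a methylene group. C9 has four bonds: to N5, to the cyano-bearing carbon, to a methylene group and to H9, its one hydrogen. You can see that H9 changes its partner: C9-H9 breaks and N5-H9 forms, between two atoms that are neighbours in the ring. And what is new in `N#C[C@H]1[C-:9]2CC[NH+:5]21`? N5 now bears the former H9 and a positive charge; C9 bears no hydrogen and a negative charge.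

Measured from the minimum at the reactant end of the path, the two barriers share one level, B3LYP-D3(BJ)/def2-SVP in the gas phase, which also gave geometries and harmonic frequencies; in this class one molecule passes through the saddle point. The energy that vibrations keep at absolute zero, the zero-point energy, differs between starting point and saddle point: that difference is added to the electronic barrier. The electronic barrier of this step, 62.9 kcal/mol, becomes 59.8 kcal/mol with zero-point energy: the correction amounts to -3.1 kcal/mol. 197 of this class's steps give a median correction of -3.7 kcal/mol; their middle four fifths span -4.3 kcal/mol to -3.2 kcal/mol; the step told here lies over that range. A margin of 0.6 kcal/mol around the electronic barrier less 3.7 kcal/mol took in at least four in five of these steps: keep it for a further step. Checked on this step itself: 59.2 kcal/mol from the rule, 59.8 kcal/mol from the calculation, a distance of 0.6 kcal/mol, inside the margin; the margin is the greater distance from the median to an end of the range, so a step past the end nearer the median may still fall inside it.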